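Take the groups on the reacting atoms in `O=[S@@:3](c1ccccc1)[O:2][CH2:5][C:4](c1ccco1)=[CH2:9]>>O=[S:3](c1ccccc1)([CH2:9][C:4](c1ccco1)=[CH2:5])=[O:2]`. On the left, sulfur S3 carries a phenyl ring, a double-bonded oxygen that has no label, and the single-bonded oxygen O2, and as drawn it is a stereocentre. O2 links S3 to the methylene carbon C5, which bears two hydrogens and is joined to C4. C4 carries a furan ring through the ring carbon next to the furan oxygen, and it is double-bonded to the terminal methylene carbon C9. The furan is a ring of five atoms, one of them oxygen. As drawn, from left to right, this step is a [2,3] rearrangement of an allyl sulfinate to an allyl sulfone. The new bond is C9-S3, which joins sulfur to the terminal carbon of the alkene, and the bond that breaks is the carbon-oxygen bond C5-O2. C9-C4 drops to a single bond and C4-C5 rises to a double bond. O2-S3 rises to a double bond as well. At the saddle point the reacting atoms form a ring of five atoms. What is new in the product is a sulfur with two double-bonded oxygens and a carbon substituent, C9, and this sulfur is no longer a stereocentre; the terminal methylene carbon of the product is C5. Both barriers are electronic energies in the gas phase, counted from the reactant at its lowest located minimum, on geometries from B3LYP-D3(BJ)/def2-SVP. This step's barrier reads 38.3 kcal/mol at B3LYP-D3(BJ)/def2-SVP and 39.5 kcal/mol at ωB97M-V/def2-TZVP, a move by +1.2 kcal/mol. Computed alike, 98 steps of its class show a median move of +0.7 kcal/mol; eight of ten of those steps lie between -0.7 kcal/mol and +1.6 kcal/mol: this step lies inside that span. The class's median move, +0.7 kcal/mol, is smaller than the allowance, so it is the allowance that counts; take the barrier at B3LYP-D3(BJ)/def2-SVP of a next step computed alike and add the median of its class; the barrier at ωB97M-V/def2-TZVP should lie within 1.4 kcal/mol of that: eight of ten or more of the steps counted came within the allowance. This step's own barriers, 38.3 kcal/mol at B3LYP-D3(BJ)/def2-SVP and 39.5 kcal/mol at ωB97M-V/def2-TZVP, differ by 1.2 kcal/mol; with the median added the sum reads 39.0 kcal/mol and misses by 0.5 kcal/mol: within the allowance. This step does not belong to the 98 steps counted.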